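Student: When someone quotes the barrier of this cycloaddition, which number do they mean?

Tutor: Let us look at the molecules before any number. In `FC(F)(F)[C:5]([CH:1]=[CH2:7])=[O:6]` a trifluoromethyl group sits on the carbonyl carbon C5, and C5 also carries the oxygen O6 and the vinyl unit made of C1 and the methylene end C7. In `C1C[CH:8]=[CH:2]O1` the ring oxygen is bonded to C2, while C8 has a ring methylene as its neighbour. The product `FC(F)(F)[C:5]1=[CH:1][CH2:7][C@@H:2]2OCC[C@@H:8]2[O:6]1` tells us what has to happen. C7-C2 forms and O6-C8 forms, so a new ring closes onto the old one. C7-C1 drops to a single bond, C5-O6 drops to a single bond, C2-C8 drops to a single bond, and C1-C5 rises to a double bond. At the saddle point the reacting atoms form a ring of six atoms, and its shape is endo.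

How high is that saddle point, and above what is it counted? A convention comes before any answer: what follows is electronic energy at ωB97M-V/def2-TZVP on geometries from B3LYP-D3(BJ)/def2-SVP in the gas phase wherever nothing else is named, with each barrier counted from the separated molecules. In that convention the calculation gives a 21.1 kcal/mol barrier in electronic energy above the separated molecules at ωB97M-V/def2-TZVP//B3LYP-D3(BJ)/def2-SVP in the gas phase.

What happens as we go from one kind of energy to the next? With the vibrational ground level included we have a 22.7 kcal/mol barrier in electronic energy with zero-point energy above the separated molecules at ωB97M-V/def2-TZVP//B3LYP-D3(BJ)/def2-SVP in the gas phase. The thermal step leads to a 21.7 kcal/mol barrier in enthalpy above the separated molecules at ωB97M-V/def2-TZVP//B3LYP-D3(BJ)/def2-SVP in the gas phase. Then comes the free energy, where the computed value is a 37.0 kcal/mol barrier in free energy (harmonic, 1 atm) above the separated molecules at ωB97M-V/def2-TZVP//B3LYP-D3(BJ)/def2-SVP in the gas phase. Treating the low modes differently leaves us with a 37.0 kcal/mol barrier in free energy (low modes after Grimme, 1 atm) above the separated molecules at ωB97M-V/def2-TZVP//B3LYP-D3(BJ)/def2-SVP in the gas phase.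

One choice remains inside the free energy. The standard state is the agreed reference concentration or pressure at which every species is taken to be present when its free energy is quoted. Changing that reference, we arrive at a 35.1 kcal/mol barrier in free energy (low modes after Grimme, 1 M) above the separated molecules at ωB97M-V/def2-TZVP//B3LYP-D3(BJ)/def2-SVP in the gas phase.

Now the second question: from where do we count? The two partners can meet in a complex ahead of the saddle point, and this complex is a starting point of its own. Counted from there, the same saddle point stands as a 25.2 kcal/mol barrier in electronic energy above the complex of the two partners at ωB97M-V/def2-TZVP//B3LYP-D3(BJ)/def2-SVP in the gas phase.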